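Student: What has to be made and broken in `COC/[C:5](C)=[S+:9]/[O-:2].COC(=O)[CH:1]=[CH2:7]>>COC[C@:5]1(C)[S:9][O:2][CH2:7][C@H:1]1C(=O)OC`?

Tutor: The bonds to make are C5-C1 and O2-C7. No bond breaks; C5-S9 drops to a single bond, and C1-C7 drops to a single bond. The step drawn here, read from left to right, is a 1,3-dipolar cycloaddition of a sulfine (a thiocarbonyl oxide) to an alkene. This sulfine has two forms, and this step starts from the one with the larger group on carbon across from the oxygen; its barrier and reaction energy count from that form alone.

The sulfine `COC/[C:5](C)=[S+:9]/[O-:2]` has C5 double-bonded to S9. S9 bears a formal positive charge and is singly bonded to O2, which bears a formal negative charge. Beside S9, C5 carries a methyl group and a methoxymethyl group. The alkene `[CH2:7]=[CH:1]C(=O)OC` has C1 double-bonded to C7; C1 carries a hydrogen and the methoxycarbonyl group, and C7 is a methylene end. The product `COC[C@:5]1(C)[S:9][O:2][CH2:7][C@H:1]1C(=O)OC` holds a five-membered ring running C5, S9, O2, C7, C1 and back to C5, with no formal charge on S9 or O2. In that ring C5 and C1 are stereocentres.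

The geometries are those optimised in the gas phase, and a solvent model enters by single-point energies on them; the zero of every barrier is the separated molecules; every barrier here is an electronic energy at B3LYP-D3(BJ)/def2-SVP. This step's barrier is 8.5 kcal/mol in the gas phase and 11.4 kcal/mol in a conductor-like polarizable continuum model of acetonitrile, a shift of +2.9 kcal/mol with the change of medium. Looking at all 492 counted steps of this class, the median shift of the barrier is +2.5 kcal/mol; eight of ten lie between +1.2 kcal/mol and +3.6 kcal/mol; this step, itself counted, lies within that span. Where a further step of this class comes in, the barrier in the gas phase plus 2.5 kcal/mol serves as the estimate of the one in the conductor-like model of acetonitrile, plus or minus 1.3 kcal/mol (so far does the span reach from its median); such a margin leaves the continuum model's own error aside; more than half of the median shift is margin here (1.3 kcal/mol of 2.5 kcal/mol): the direction carries to a further step, the size much less so. This step's barrier by the rule is 8.5 kcal/mol plus 2.5 kcal/mol, which is 11.0 kcal/mol; in the conductor-like model of acetonitrile the calculation finds 11.4 kcal/mol, a distance of 0.4 kcal/mol, inside the margin; with nothing added the gap would be 2.9 kcal/mol. This step's numbers are for its exo transition state. Oxidised sulfur needs a larger basis than def2-SVP. This step's gas-phase barrier is better taken from ωB97M-V/def2-TZVP, which on the same geometries gives 20.4 kcal/mol.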